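`COC(=O)[C@@:5]12[C@@H](C)[C@H](CO)[C@@H:2]([CH:4]=[CH:3]1)[O:1][C:8]2=O`

A methyl ester group sits on C5 and a single hydrogen on C2, the two bridgehead carbons of the starting material in `COC(=O)[C@@:5]12[C@@H](C)[C@H](CO)[C@@H:2]([CH:4]=[CH:3]1)[O:1][C:8]2=O>>COC(=O)[C:5]1=[CH:3][CH:4]=[CH:2][C@@H](CO)[C@@H]1C.O=[C:8]=[O:1]`.

As drawn, from left to right, this step is a retro-Diels-Alder loss of carbon dioxide from the bicyclic adduct of a 2-pyrone and an alkene.

Three bridges link C5 and C2. One bridge is C3 and C4, joined by a double bond, and each of these two carbons bears one hydrogen. The second bridge is C8 and O1: C8 is a carbonyl carbon bonded to C5 and to O1, and O1 is bonded to C2, so this bridge is a cyclic ester. The third bridge is a pair of saturated carbons: the one on C5 bears a methyl group, and the one on C2 bears a hydroxymethyl group.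

The right side of the drawing has two molecules. One is carbon dioxide, made up of C8, O1 and the carbonyl oxygen that C8 already holds on the left. The other is a six-membered carbon ring with two double bonds, linked to each other through a single bond, and the methyl ester group stands on one end of that pair.

Two bonds break, C5-C8 and C2-O1. Every other change lies between atoms already bonded on the left side. C5-C3 rises to a double bond, and C4-C2 rises to a double bond. C3-C4 drops to a single bond. O1-C8 rises to a double bond, the second carbon-oxygen double bond at C8.

Electronic energies in the gas phase are used throughout; each reaction energy is taken between the separate, relaxed molecules of the two sides; only the level of the energy changes: the geometries are those of B3LYP-D3(BJ)/def2-SVP.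

At M06-2X/def2-TZVP this step's reaction energy is -7.5 kcal/mol; at ωB97M-V/def2-TZVP it is -5.1 kcal/mol: a shift of +2.4 kcal/mol.

Within the class, over 384 counted steps, the median shift is +1.8 kcal/mol, with eight of ten between +1.4 kcal/mol and +2.4 kcal/mol; among those counted, this step lies at the upper end of that span.

Given a further step of the class, the class's rule gives its reaction energy at ωB97M-V/def2-TZVP as the one at M06-2X/def2-TZVP plus 1.8 kcal/mol, usually to within 0.6 kcal/mol, that span's farthest reach from its median; it is the shift's spread that the margin measures: how near either level comes to the true value is another matter.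

This step by the rule: -7.5 kcal/mol plus 1.8 kcal/mol comes to -5.7 kcal/mol; the value computed at ωB97M-V/def2-TZVP is -5.1 kcal/mol; the difference, 0.6 kcal/mol, is inside the margin.

How often such an estimate holds was counted on some computed cases of the class; for further cases it may hold less often.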